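In `C[N+:6](=[CH2:2])[N-:3]C(=O)C(F)(F)F` the carbon C2 is a methylene end, doubly bonded to N6, which carries a methyl group and the formal positive charge. N3, joined to N6, carries the formal negative charge and a trifluoroacetyl group, bonded through its carbonyl carbon. In `CC/[CH:7]=[CH:4]/C` the double bond joins C7, which bears an ethyl group, to C4, which bears a methyl group; each of these two carbons also carries one hydrogen. The step as drawn is `C[N+:6](=[CH2:2])[N-:3]C(=O)C(F)(F)F.CC/[CH:7]=[CH:4]/C>>CC[C@H:7]1[CH2:2][N:6](C)[N:3](C(=O)C(F)(F)F)[C@@H:4]1C`. As drawn, from left to right, this step is a 1,3-dipolar cycloaddition of an azomethine imine to an alkene. The new bonds are C2-C7 and N3-C4, C2-N6 drops to a single bond, and C7-C4 drops to a single bond. The product `CC[C@H:7]1[CH2:2][N:6](C)[N:3](C(=O)C(F)(F)F)[C@@H:4]1C` holds a five-membered ring made of C2, N6, N3, C4 and C7, carries no formal charge, and has stereocentres at C4 and C7.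

The transition state between these two sides has the exo shape. Its saddle point and the minima on both sides were optimised at B3LYP-D3(BJ)/def2-SVP; PBE0-D3(BJ)/def2-TZVP and ωB97X-D/def2-TZVP enter as single points on those geometries. How high is the barrier at each of these levels, and how far does the number differ from one level to the next? What separates the two sides in energy at each level? Unless the sentence names something else, read every energy as electronic energy at B3LYP-D3(BJ)/def2-SVP in the gas phase and every barrier as measured from the separated molecules.

The shifts come before the barriers. For the first single point, going from B3LYP-D3(BJ)/def2-SVP to PBE0-D3(BJ)/def2-TZVP//B3LYP-D3(BJ)/def2-SVP, in electronic energy in the gas phase, raises the barrier, counted from the separated molecules, by 3.6 kcal/mol. For the second single point, going from B3LYP-D3(BJ)/def2-SVP to ωB97X-D/def2-TZVP//B3LYP-D3(BJ)/def2-SVP, in electronic energy in the gas phase, raises the barrier, counted from the separated molecules, by 7.2 kcal/mol.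

The barriers themselves now stand in the same order of levels, opening with the geometry's own level. On the geometries optimised at B3LYP-D3(BJ)/def2-SVP, the saddle point's and those of the minima on both sides, the barrier in electronic energy above the separated molecules in the gas phase comes to 4.2 kcal/mol at B3LYP-D3(BJ)/def2-SVP, 7.8 kcal/mol at PBE0-D3(BJ)/def2-TZVP and 11.4 kcal/mol at ωB97X-D/def2-TZVP.

Now the energy between the two sides of the equation, level by level. The geometry's own level yields a reaction energy of -46.7 kcal/mol at B3LYP-D3(BJ)/def2-SVP in the gas phase, in electronic energy, between the separate, relaxed molecules of the two sides. The first single point yields a reaction energy of -47.8 kcal/mol at PBE0-D3(BJ)/def2-TZVP//B3LYP-D3(BJ)/def2-SVP in the gas phase, in electronic energy, between the separate, relaxed molecules of the two sides. The second single point yields a reaction energy of -47.2 kcal/mol at ωB97X-D/def2-TZVP//B3LYP-D3(BJ)/def2-SVP in the gas phase, in electronic energy, between the separate, relaxed molecules of the two sides.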